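Can you take me through this step, `[H]/N=[N+:7](/[C:2]([NH-:5])=[CH2:6])[CH3:3]>>[H]/N=[N:7]/[C:2]([NH:5][CH3:3])=[CH2:6]`, and tell me how high its barrier is?

Begin with the groups as drawn: a methyl group, C3, sits on N7, and N5, joined to N7 through C2, carries one hydrogen. A class means here the same pattern of bonds that form, break or change their order, between the same elements; its members are steps of two public data sets, computed anew.

The reactant is a small open chain with two formal charges and a net charge of zero. N7 bears the plus charge and has three neighbours: C3, C2 and the third nitrogen, which is unlabelled, carries one hydrogen and is joined to N7 by a double bond. N5 bears the minus charge. C2 stands between the two charged nitrogens, and its third neighbour is C6, a methylene end joined to C2 by a double bond. C2 itself carries no hydrogen. The methyl carbon C3 has three hydrogens, and N7 is its one neighbour among the heavy atoms.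

Two bonds change as drawn, both at C3: C3-N7 breaks and C3-N5 forms. The methyl group therefore passes from N7 to N5, across C2. N5-C2 is drawn as a single line and C2-C6 as a double line on both sides of the arrow, so the drawing alone gives these two bonds no change. The hydrogens all keep their places.

What is new in the product is the C3-N5 bond. N5 now bears the methyl group and its hydrogen and is formally neutral, and N7, also formally neutral, has two neighbours: C2 and the unlabelled nitrogen.

Both barriers are electronic energies in the gas phase, counted from the minimum at the reactant end of the path, on geometries from B3LYP-D3(BJ)/def2-SVP. The barrier of this step: 40.9 kcal/mol at B3LYP/def2-SVP; 40.9 kcal/mol at B3LYP-D3(BJ)/def2-SVP; the move, 0.0 kcal/mol. Eight of ten of the 59 steps of its class computed alike show a move between -0.6 kcal/mol and +0.7 kcal/mol, with a median of +0.3 kcal/mol: this step lies inside that span. The class's median move, +0.3 kcal/mol, is small: what counts on a next step of this class computed alike is the allowance: the barrier at B3LYP/def2-SVP with the median added came within 0.9 kcal/mol of the barrier at B3LYP-D3(BJ)/def2-SVP in eight of ten or more of these steps. This step's own sum, 41.2 kcal/mol, misses its barrier at B3LYP-D3(BJ)/def2-SVP by 0.3 kcal/mol: within the allowance; with nothing added the two barriers lie 0.0 kcal/mol apart; this step is itself among the 59 steps counted.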